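`O=[S@:5]1[CH2:4][C:7](c2ncco2)=[CH:6][CH2:2][O:1]1`

Sultine step, notes for later. Start with what is drawn. The ring has six atoms: O1, S5, C4, C7, C6 and C2. S5 carries the exocyclic oxygen and sits between O1 and the methylene C4. C2 is the other methylene, joined to O1 and to C6. C7 carries the oxazole ring and shares the ring double bond with C6. The step as drawn: `O=[S@:5]1[CH2:4][C:7](c2ncco2)=[CH:6][CH2:2][O:1]1>>O=[S:5]=[O:1].c1coc([C:7](=[CH2:4])[CH:6]=[CH2:2])n1`.

The step drawn here, read from left to right, is a retro-hetero-Diels-Alder loss of sulfur dioxide from a sultine to a diene.

C4-S5 and C2-O1 break. C4-C7 rises to a double bond, C6-C2 rises to a double bond, C7-C6 drops to a single bond, and O1-S5 gains double-bond character. At the transition state the reacting atoms form a ring of six atoms, in the endo shape.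

How high is the climb, and what does the whole step cost? The forecaster reasoned that the oxazole ring on C7 should conjugate with the forming diene and should lower the barrier relative to an unsubstituted sultine. It thought the ring weakly bound at sulfur, so extrusion should be easier than from the corresponding sulfone. The forecaster reasoned that a new carbon-carbon pi bond and a new sulfur-oxygen pi bond would replace the two sigma bonds. The forecaster expected an uphill step in electronic energy, and it reasoned that the unstable sulfinate ring should keep the cost in check.

Now the calculation. What follows is electronic energy at ωB97M-V/def2-TZVP on geometries from B3LYP-D3(BJ)/def2-SVP in the gas phase wherever nothing else is named, with each barrier counted from the reactant at its lowest located minimum. The bare electronic count comes first, and the calculation gives a 26.1 kcal/mol barrier in electronic energy above the reactant at its lowest located minimum at ωB97M-V/def2-TZVP//B3LYP-D3(BJ)/def2-SVP in the gas phase. The blind forecast of 27.0 kcal/mol for the barrier in electronic energy above the reactant at its lowest located minimum at ωB97M-V/def2-TZVP//B3LYP-D3(BJ)/def2-SVP in the gas phase came out 0.9 kcal/mol too high, which counts as a hit.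

Next, go through the kinds of energy one at a time. With zero-point energy the count comes to a 24.3 kcal/mol barrier in electronic energy with zero-point energy above the reactant at its lowest located minimum at ωB97M-V/def2-TZVP//B3LYP-D3(BJ)/def2-SVP in the gas phase. Enthalpy brings a 24.5 kcal/mol barrier in enthalpy above the reactant at its lowest located minimum at ωB97M-V/def2-TZVP//B3LYP-D3(BJ)/def2-SVP in the gas phase.

The free energy of activation is the gap in free energy between the saddle point and the reactant, and it is the quantity that enters a rate expression. The harmonic treatment yields a 24.2 kcal/mol barrier in free energy (harmonic, 1 atm) above the reactant at its lowest located minimum at ωB97M-V/def2-TZVP//B3LYP-D3(BJ)/def2-SVP in the gas phase. Going from electronic energy to free energy (harmonic, 1 atm) at B3LYP-D3(BJ)/def2-SVP in the gas phase lowers the barrier, counted from the reactant at its lowest located minimum, by 1.9 kcal/mol. Low modes are the next thing to change, which gives a 24.2 kcal/mol barrier in free energy (low modes after Grimme, 1 atm) above the reactant at its lowest located minimum at ωB97M-V/def2-TZVP//B3LYP-D3(BJ)/def2-SVP in the gas phase. The standard state comes last, with a 24.2 kcal/mol barrier in free energy (harmonic, 1 M) above the reactant at its lowest located minimum at ωB97M-V/def2-TZVP//B3LYP-D3(BJ)/def2-SVP in the gas phase for the harmonic modes and a 24.2 kcal/mol barrier in free energy (low modes after Grimme, 1 M) above the reactant at its lowest located minimum at ωB97M-V/def2-TZVP//B3LYP-D3(BJ)/def2-SVP in the gas phase for the Grimme treatment.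

Where does the count start? All of the above starts from the reactant at its lowest located minimum. The minimum at the reactant end of the path is a starting point of its own, and from it the climb is a 24.9 kcal/mol barrier in electronic energy above the minimum at the reactant end of the path at ωB97M-V/def2-TZVP//B3LYP-D3(BJ)/def2-SVP in the gas phase.

Last, where the step leads. The path closes with a reaction energy in electronic energy between the minima at the two ends of the path at ωB97M-V/def2-TZVP//B3LYP-D3(BJ)/def2-SVP in the gas phase that comes to 7.3 kcal/mol. The geometry method has a reaction energy in electronic energy between the minima at the two ends of the path at B3LYP-D3(BJ)/def2-SVP in the gas phase that comes to 9.7 kcal/mol. The separate molecules give a reaction energy in electronic energy between the separate, relaxed molecules of the two sides at ωB97M-V/def2-TZVP//B3LYP-D3(BJ)/def2-SVP in the gas phase that comes to 12.3 kcal/mol. The blind forecast of 8.0 kcal/mol for the reaction energy in electronic energy between the separate, relaxed molecules of the two sides at ωB97M-V/def2-TZVP//B3LYP-D3(BJ)/def2-SVP in the gas phase came out 4.3 kcal/mol too low.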